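`COc1cccc[c:1]1[O:2][C:4](SC)=[S:6]>>COc1cccc[c:1]1[S:6][C:4](SC)=[O:2]`

`CS[C:4](=[S:6])[O:2][c:1]1ccccc1C(=O)C(F)(F)F>>CS[C:4]([S:6][c:1]1ccccc1C(=O)C(F)(F)F)=[O:2]`

Each of the two reactions drawn here, read from left to right, is a 1,3 shift of an aryl group from oxygen to sulfur in O-aryl thiono compounds.

What stays the same in the methoxy member and the trifluoroacetyl member is the working end of the molecule. A benzene ring is tied through its ring carbon C1 to the oxygen O2. O2 is joined to C4, a thiocarbonyl carbon that holds S6 by a double bond. C4 also holds a second sulfur, which carries a methyl group, and that sulfur and its methyl are drawn alike on both sides of the arrow.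

In both reactions, C1-S6 forms and C1-O2 breaks. O2-C4 rises to a double bond. C4-S6 drops to a single bond.

The one group that is changed is a substituent on the ring. In the methoxy member it is a methoxy group, bound to the ring through its oxygen. In the trifluoroacetyl member it is a trifluoroacetyl group, a ketone carbonyl bound to the ring through its carbon and carrying a trifluoromethyl group. Either way, the group stands on the ring carbon next to C1: it is on a neighbour of a reacting atom, and on no reacting atom itself. The other four ring carbons carry hydrogen.

Each product has the ring tied through C1 to S6. S6 is bound to C4, which is now a carbonyl carbon with O2 as its oxygen and still holds the methyl-bearing sulfur. The ring substituent stays next to C1.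

Both members' barriers are counted from the reactant at its lowest located minimum; both levels use one set of geometries, optimised at B3LYP-D3(BJ)/def2-SVP; all barriers here are electronic energies in the gas phase; which barrier is the lower is said only for gaps over 1.0 kcal/mol. For the methoxy member the barrier at B3LYP-D3(BJ)/def2-SVP is 41.5 kcal/mol, for the trifluoroacetyl member it is 36.7 kcal/mol: the two lie 4.8 kcal/mol apart, and the trifluoroacetyl member has the lower barrier. At ωB97M-V/def2-TZVP, the methoxy member has a barrier of 43.1 kcal/mol and the trifluoroacetyl member one of 36.4 kcal/mol, a gap of 6.7 kcal/mol with the trifluoroacetyl member as the lower. With the change of level the methoxy member's barrier moves by +1.6 kcal/mol and the trifluoroacetyl member's by -0.3 kcal/mol; the gap, the trifluoroacetyl member's barrier less the methoxy member's, goes from -4.8 kcal/mol to -6.7 kcal/mol: a move of 1.9 kcal/mol. For the 43 pairs counted in this class, which 48 reactions make up, the median size of a barrier's move is 1.8 kcal/mol, that of a gap's move 0.2 kcal/mol; 0.5 kcal/mol or less is the move of eight gaps in ten; among the 13 pairs with a called gap at B3LYP-D3(BJ)/def2-SVP the order is the same at ωB97M-V/def2-TZVP for 13, the other way round for none and too close to call for none; this pair is among those counted. With a further pair of the class in view, the estimate of the gap at ωB97M-V/def2-TZVP is the gap at B3LYP-D3(BJ)/def2-SVP, to within 0.5 kcal/mol in eight cases of ten; a barrier by itself moves by 1.8 kcal/mol in the median, at least twice as far as a gap (0.2 kcal/mol); what is counted is what the change of level does to a pair's gap, not the error of either level. The gap of this pair moves by 1.9 kcal/mol, which lies beyond the 0.5 kcal/mol that covers eight cases of ten; the trifluoroacetyl member has the lower barrier at B3LYP-D3(BJ)/def2-SVP and at ωB97M-V/def2-TZVP alike: the order holds.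

How often such an estimate holds was counted on some computed cases of the class; for further cases it may hold less often.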